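Two molecules are drawn, and the groups on and next to their reacting atoms can be read straight off them: `COC(=O)[c:2]1c(=O)o[cH:4][cH:1][cH:5]1.COC(=O)O[CH:6]=[CH2:9]>>COC(=O)O[C@@H:6]1[C@@:2]2(C(=O)OC)C(=O)O[C@H:4]([CH:1]=[CH:5]2)[CH2:9]1`. As drawn, from left to right, this step is a Diels-Alder reaction of a 2-pyrone with an alkene.

The pyrone, `COC(=O)[c:2]1[cH:5][cH:1][cH:4]oc1=O`, is a six-membered ring of five carbons and one oxygen. C2 bears a methyl ester group and is bonded to the lactone carbonyl carbon of the ring. C4 bears one hydrogen and is bonded to the ring oxygen, which links it to that same carbonyl carbon. C1 and C5, between these two atoms, each bear one hydrogen and no other group. Written with localised bonds, the ring has double bonds at C2-C5 and C1-C4, joined by the single bond C5-C1.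

The alkene, `[CH2:9]=[CH:6]OC(=O)OC`, has two reacting carbons. C6 bears one hydrogen and the oxygen of a methyl carbonate group, and C9 is a methylene end with no substituent.

The labels pair the two partners end to end. C2-C6 forms, joining the ester-bearing carbon to the oxygen-bearing carbon, and C4-C9 forms, joining the carbon next to the ring oxygen to the methylene end. C2-C5 drops to a single bond, C1-C4 drops to a single bond, and C5-C1 rises to a double bond. C6-C9 drops to a single bond. The ester group, the lactone unit and the methyl carbonate group stay as drawn.

New in the product, `COC(=O)O[C@H:6]1[CH2:9][C@H:4]2[CH:1]=[CH:5][C@:2]1(C(=O)OC)C(=O)O2`, is a six-membered carbocycle through C2, C5, C1, C4, C9 and C6, spanned between C2 and C4 by the lactone unit. C2 is now a quaternary carbon bearing the ester group, C4 bears hydrogen and the lactone oxygen, C6 bears hydrogen and the carbonate oxygen, C9 is a ring methylene, and C1 and C5 each bear hydrogen on the new double bond.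

Both barriers count from the separated molecules, at B3LYP-D3(BJ)/def2-SVP, with geometries and harmonic frequencies of that level, as ideal gases at 298.15 K and 1 atm each; in this class two molecules meet at the saddle point. From electronic to Gibbs free energy a barrier adds three changes: zero-point energy, thermal enthalpy, and entropy times minus the temperature. 9.3 kcal/mol in electronic energy, 26.2 kcal/mol in free energy: a correction of +16.9 kcal/mol. Two molecules become one unit at the saddle point, so free motion turns into vibration: the entropy term alone comes to +16.1 kcal/mol. Over 34 counted reactions of the class: a median of +15.5 kcal/mol, +14.8 kcal/mol to +16.1 kcal/mol for four in five; here it lies over that range. Adding 15.5 kcal/mol to the electronic barrier of each of these reactions gave the one in free energy to within 0.7 kcal/mol in at least four cases in five: the margin to keep. Here: 24.8 kcal/mol by the sum, 26.2 kcal/mol by the calculation: 1.4 kcal/mol apart, outside the margin.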